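How high is the barrier of this step, and which number should I quote for it?

Start with the drawing: `C[C:4](C)=[S+:7][O-:9].FC(F)(F)[C:2]#[C:6]C(F)(F)F>>C[C:4]1(C)[S:7][O:9][C:6](C(F)(F)F)=[C:2]1C(F)(F)F`. C4 carries two methyl groups and is double-bonded to S7, and S7 carries O9. S7 has the formal positive charge and O9 the negative one. C2 and C6 are the two ends of the alkyne, and each carries a trifluoromethyl group. C4-C2 forms and O9-C6 forms. C4-S7 drops to a single bond and C2-C6 drops to a double bond. The product ring as drawn has five atoms: C4, S7, O9, C6 and C2.

As drawn, from left to right, this step is a 1,3-dipolar cycloaddition of a sulfine (a thiocarbonyl oxide) to an alkyne.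

The forecaster reasoned that the two methyl groups on C4 would make the carbon end of the dipole more nucleophilic. It reasoned that the two trifluoromethyl groups would lower the empty orbital of the alkyne. That pairing should ease the barrier. The forecaster also expected a cost from bending the alkyne and pyramidalizing the sulfine. It expected a further cost from the trifluoromethyl groups beside the forming bonds.

For the reaction energy, the forecaster expected a strong alkyne pi bond and a weak carbon-sulfur pi bond to be traded for one carbon-carbon and one carbon-oxygen sigma bond. It judged that exchange to be clearly downhill. It expected the weak oxygen-sulfur single bond kept in the ring to reduce the release. It expected the quaternary C4 beside the two trifluoromethyl-bearing carbons to reduce it as well.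

Now for the height itself. Barriers are counted from the separated molecules; unless something else is named they are given in electronic energy, in the gas phase, at ωB97M-V/def2-TZVP//B3LYP-D3(BJ)/def2-SVP. The calculation finds a 14.7 kcal/mol barrier in electronic energy above the separated molecules at ωB97M-V/def2-TZVP//B3LYP-D3(BJ)/def2-SVP in the gas phase. The blind forecast of 18.0 kcal/mol for the barrier in electronic energy above the separated molecules at ωB97M-V/def2-TZVP//B3LYP-D3(BJ)/def2-SVP in the gas phase lies 3.3 kcal/mol over the calculated value.

That is your first number, and the others come from changing the kind of energy. Zero-point energy is the vibrational energy that a molecule keeps even in its lowest state. With that term included, the step has a 15.7 kcal/mol barrier in electronic energy with zero-point energy above the separated molecules at ωB97M-V/def2-TZVP//B3LYP-D3(BJ)/def2-SVP in the gas phase. Enthalpy comes next, with a 15.1 kcal/mol barrier in enthalpy above the separated molecules at ωB97M-V/def2-TZVP//B3LYP-D3(BJ)/def2-SVP in the gas phase. Then the step shows a 29.4 kcal/mol barrier in free energy (harmonic, 1 atm) above the separated molecules at ωB97M-V/def2-TZVP//B3LYP-D3(BJ)/def2-SVP in the gas phase. The treatment of the low modes brings a 29.5 kcal/mol barrier in free energy (low modes after Grimme, 1 atm) above the separated molecules at ωB97M-V/def2-TZVP//B3LYP-D3(BJ)/def2-SVP in the gas phase. The standard state gives a 27.5 kcal/mol barrier in free energy (harmonic, 1 M) above the separated molecules at ωB97M-V/def2-TZVP//B3LYP-D3(BJ)/def2-SVP in the gas phase. With both choices made, the step has a 27.6 kcal/mol barrier in free energy (low modes after Grimme, 1 M) above the separated molecules at ωB97M-V/def2-TZVP//B3LYP-D3(BJ)/def2-SVP in the gas phase.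

The step also has a 21.0 kcal/mol barrier in electronic energy above the complex of the two partners at ωB97M-V/def2-TZVP//B3LYP-D3(BJ)/def2-SVP in the gas phase. Its counterpart is a 22.9 kcal/mol barrier in free energy (harmonic, 1 M) above the complex of the two partners at ωB97M-V/def2-TZVP//B3LYP-D3(BJ)/def2-SVP in the gas phase. Counted from the complex of the two partners the barrier in electronic energy at B3LYP-D3(BJ)/def2-SVP in the gas phase is 10.2 kcal/mol higher than counted from the separated molecules. The depth of the complex is no sharp number here: in a double-zeta basis close partners borrow each other's basis functions, and that lowers both the complex and the transition state by a few kcal/mol against the separated molecules.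

Last comes where the step leads. The path ends with a reaction energy of -48.2 kcal/mol in electronic energy between the minima at the two ends of the path at ωB97M-V/def2-TZVP//B3LYP-D3(BJ)/def2-SVP in the gas phase. The two sides show a reaction energy of -54.4 kcal/mol in electronic energy between the separate, relaxed molecules of the two sides at ωB97M-V/def2-TZVP//B3LYP-D3(BJ)/def2-SVP in the gas phase. The blind forecast of -32.0 kcal/mol for the reaction energy in electronic energy between the separate, relaxed molecules of the two sides at ωB97M-V/def2-TZVP//B3LYP-D3(BJ)/def2-SVP in the gas phase lies 22.4 kcal/mol over the calculated value.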